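`CC/[CH:3]=[N+:8](/C)[CH2-:9].FC(F)[C:5]#[CH:4]`

One group is swapped on C3: ethyl in `[CH2-]/[N+](C)=C\CC`, acetyl in `[CH2-]/[N+](C)=C\C(C)=O`. Everything else stays put, and both react with `C#CC(F)F`. Drawn with atom labels, the ethyl reaction is `CC/[CH:3]=[N+:8](/C)[CH2-:9].FC(F)[C:5]#[CH:4]>>CC[C@H:3]1[N:8](C)[CH2:9][CH:4]=[C:5]1C(F)F`. The acetyl reaction carries the acetyl group in that spot and is otherwise identical.

The drawing shows the bonds at stake: two new carbon-carbon bonds form, C3-C5 and C9-C4, the triple bond C5-C4 drops to a double bond, the double bond C3-N8 drops to a single bond, and a ring of five atoms closes through C3, N8, C9, C4 and C5. C3 gains one of those new bonds. The swapped group sits directly on an atom that gains a bond.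

That leaves plain questions for anyone working with this pair. What does the swap do to the barrier? What happens at the new bond on C3? What happens at the other new bond, at the C9 end, reached from C3 by way of N8? And where does the step end?

A note on the energies: unless something else is named, an energy here is an electronic energy at ωB97M-V/def2-TZVP on geometries from B3LYP-D3(BJ)/def2-SVP in the gas phase and a barrier is counted from the separated molecules. In the calculation, going from the acetyl member to the ethyl member lowers the barrier in electronic energy above the separated molecules at ωB97M-V/def2-TZVP//B3LYP-D3(BJ)/def2-SVP in the gas phase by 4.9 kcal/mol, from 1.3 kcal/mol to -3.6 kcal/mol.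

Now to the transition states themselves, one bond at a time. To judge how far a bond has come I need a scale: bond orders are Wiberg bond orders in the IAO basis, at B3LYP-D3(BJ)/def2-SVP. Looking at the two structures, the transition state is early in both members.

The swapped group is on C3, and C3-C5 is the bond to look at straight away. Across that gap, C3-C5 at the transition state of the acetyl member, 2.54 Å, is shorter than that bond at the transition state of the ethyl member, 2.59 Å. In bond order, the share of its change in bond order that C3-C5 has made at the transition state of the acetyl member, 16%, and that at the transition state of the ethyl member, 12%, are about the same.

Then the other end. C9 is a plain methylene end, C4 is the end of the triple bond that carries hydrogen, and the group on C3 is attached to neither. Across this gap, C9-C4 at the transition state of the ethyl member, 2.55 Å, is longer than that bond at the transition state of the acetyl member, 2.34 Å. In bond order, the share of its change in bond order that C9-C4 has made at the transition state of the ethyl member, 15%, is smaller than that at the transition state of the acetyl member, 24%.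

How do the two new bonds stand against each other inside each member? C9-C4 at the transition state of the acetyl member, 2.34 Å, is shorter than C3-C5, 2.54 Å, and C3-C5 at the transition state of the ethyl member, 2.59 Å, is longer than C9-C4, 2.55 Å. In bond-order terms, at the transition state of the ethyl member, C9-C4 and C3-C5 are about equally far along.

Last comes the end of the step. Both products hold the new ring, with the ethyl or the acetyl group on C3. For these two products, in the calculation, the reaction energy in electronic energy between the separate, relaxed molecules of the two sides at ωB97M-V/def2-TZVP//B3LYP-D3(BJ)/def2-SVP in the gas phase for the ethyl member, -92.2 kcal/mol, is lower than that for the acetyl member, -76.4 kcal/mol.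

And the C9-C4 distance at the transition state, does it go along with the barrier here?

In this pair the lower barrier in electronic energy above the separated molecules at ωB97M-V/def2-TZVP//B3LYP-D3(BJ)/def2-SVP in the gas phase goes with the longer C9-C4 distance at the transition state.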